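`CC[C:3]#[N+:8][CH2-:1].CS[C:4]#[CH:9]>>CC[C:3]1=[N:8][CH2:1][CH:9]=[C:4]1SC` is the methylthio member, `CC[C:3]#[N+:8][CH2-:1].CC[C:4]#[CH:9]>>CC[C:3]1=[N:8][CH2:1][CH:9]=[C:4]1CC` the ethyl member. One class holds both reactions shown: taken from left to right as drawn, either one is a 1,3-dipolar cycloaddition of a nitrile ylide to an alkyne.

One group is changed: the methylthio member carries a methylthio group on C4 where the ethyl member carries an ethyl group. On the left-hand side stand two molecules: the nitrile ylide `[CH2-:1][N+:8]#[C:3]CC`, with its methylene end C1 bonded to N8 and N8 triple-bonded to C3, and a terminal alkyne with C4 triple-bonded to C9, `[CH:9]#[C:4]SC` in the methylthio member and `[CH:9]#[C:4]CC` in the ethyl member. The right-hand side holds one molecule with a five-membered ring, `CC[C:3]1=[N:8][CH2:1][CH:9]=[C:4]1SC` in the methylthio member and `CC[C:4]1=[CH:9][CH2:1][N:8]=[C:3]1CC` in the ethyl member. Two new bonds stand there, C3-C4 and C1-C9. No drawn bond is gone: C4-C9 drops to a double bond, the carbon-nitrogen triple bond is drawn double, and the formal charges of the ylide are gone. On both sides the changed group sits directly on C4, an atom whose bonds change.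

Either member's reaction energy is a difference between the separate, relaxed molecules of the two sides: right-hand side less left-hand side; reactants and products keep the structures optimised at B3LYP-D3(BJ)/def2-SVP, at whichever level their energy is computed; neither the kind of energy nor the medium changes: each number is an electronic reaction energy in the gas phase; which member has the lower, that is the more negative, reaction energy is said only for differences above 1.0 kcal/mol. At B3LYP-D3(BJ)/def2-SVP the methylthio member shows a reaction energy of -96.5 kcal/mol, the ethyl member one of -93.3 kcal/mol, so that the methylthio member lies 3.2 kcal/mol lower. Taken at B3LYP-D3(BJ)/def2-TZVP, the reaction energy is -90.3 kcal/mol in the methylthio member's case and -87.3 kcal/mol in the ethyl member's; the difference comes to 3.0 kcal/mol, and the lower value belongs to the methylthio member. Run the ethyl member's reaction forwards and the methylthio member's backwards, on paper: the energy of that exchange is the ethyl member's reaction energy less the methylthio member's. On going from B3LYP-D3(BJ)/def2-SVP to B3LYP-D3(BJ)/def2-TZVP the reaction energy of the methylthio member shifts by +6.2 kcal/mol, the one of the ethyl member by +6.0 kcal/mol; with its sign, the difference is +3.2 kcal/mol before and +3.0 kcal/mol after the change, 0.2 kcal/mol apart. Within the class (330 counted pairs from 305 reactions), the median sizes are 5.7 kcal/mol for the shift of a reaction energy and 0.3 kcal/mol for the change of a difference; in eight pairs out of ten the change stays at 0.6 kcal/mol or less; ranking is possible at B3LYP-D3(BJ)/def2-SVP for 193 pairs: at B3LYP-D3(BJ)/def2-TZVP the ranking comes out the same in 174, opposite in none, too close to call in 19; the pairs counted for the class include this pair. For one more pair from the class, no correction is applied: the difference at B3LYP-D3(BJ)/def2-SVP is taken over at B3LYP-D3(BJ)/def2-TZVP, and eight times out of ten that misses by 0.6 kcal/mol or less; the ranking is kept in 174 of 193 ranked pairs; one reaction energy alone shifts by 5.7 kcal/mol in the median, at least double the 0.3 kcal/mol of a difference; agreement between the two settings is counted; the accuracy of either level is a separate matter. Held against that rule, this pair's difference changes by 0.2 kcal/mol, within the rule's 0.6 kcal/mol; the ranking is the same both times: the methylthio member lies lower at B3LYP-D3(BJ)/def2-SVP and at B3LYP-D3(BJ)/def2-TZVP.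

How often such an estimate holds was counted on some computed cases of the class; for further cases it may hold less often.

B3LYP-D3(BJ)/def2-TZVP puts the reaction energies too high: on the same geometries ωB97M-V/def2-TZVP gives -99.2 kcal/mol for the methylthio member and -96.4 kcal/mol for the ethyl member.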